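`Cl[C:3]#[CH:9].C[B:5](Cl)[Cl:2]`

Look at the two partners first. One is a small alkyne: C3 carries a chlorine, C9 carries only a hydrogen, and the two carbons are joined by a triple bond. In the other, B5 carries a methyl group and two chlorines, and one of those chlorines is Cl2. The step as drawn is `Cl[C:3]#[CH:9].C[B:5](Cl)[Cl:2]>>C[B:5](Cl)/[C:3](Cl)=[CH:9]\[Cl:2]`. Reading across the arrow, C3-B5 forms, C9-Cl2 forms and B5-Cl2 breaks, so two new bonds appear and one is lost. In the product, C3 holds boron and keeps its own chlorine, while C9 holds Cl2 and keeps its hydrogen. The methyl group and the remaining chlorine stay on B5. C3-C9 is drawn as a double bond, with B5 and Cl2 on the same side of it. The step drawn here, read from left to right, is a haloboration of an alkyne, boron and the halogen adding to one side over four centres.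

As someone who plans reactions, I have two questions about a computed step like this. How much energy does it take to reach the saddle point between these two sides? And how much does that number differ from one level of theory to the next? The saddle point and the minima on both sides were optimised at B3LYP-D3(BJ)/def2-SVP, and the other two levels are single points on those structures. The level is B3LYP-D3(BJ)/def2-SVP in the gas phase and the energies are given in electronic energy, unless something else is named; a barrier is counted from the separated molecules.

Start with the level that found the structures, where the calculation gives the step an 18.8 kcal/mol barrier above the separated molecules, in electronic energy at B3LYP-D3(BJ)/def2-SVP in the gas phase. Taking the remaining levels in turn, the next one gives a 24.6 kcal/mol barrier above the separated molecules, in electronic energy at M06-2X/def2-TZVP//B3LYP-D3(BJ)/def2-SVP in the gas phase. The last of the three gives a 23.3 kcal/mol barrier above the separated molecules, in electronic energy at ωB97X-D/6-311+G(d,p)//B3LYP-D3(BJ)/def2-SVP in the gas phase.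

Now the far end of the step: the product `CB(Cl)/C(Cl)=C\Cl` set against the starting molecules `C#CCl` and `CB(Cl)Cl`. The level that found the structures gives a reaction energy of -23.7 kcal/mol between the separate, relaxed molecules of the two sides, in electronic energy at B3LYP-D3(BJ)/def2-SVP in the gas phase. The next level in the same order gives a reaction energy of -19.1 kcal/mol between the separate, relaxed molecules of the two sides, in electronic energy at M06-2X/def2-TZVP//B3LYP-D3(BJ)/def2-SVP in the gas phase. The last one gives a reaction energy of -21.4 kcal/mol between the separate, relaxed molecules of the two sides, in electronic energy at ωB97X-D/6-311+G(d,p)//B3LYP-D3(BJ)/def2-SVP in the gas phase.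

That leaves the differences in the barrier for this one saddle point, taken in the same order. With B3LYP-D3(BJ)/def2-SVP as the reference, M06-2X/def2-TZVP//B3LYP-D3(BJ)/def2-SVP gives a barrier, counted from the separated molecules, that is 5.8 kcal/mol higher, in electronic energy in the gas phase. With B3LYP-D3(BJ)/def2-SVP as the reference, ωB97X-D/6-311+G(d,p)//B3LYP-D3(BJ)/def2-SVP gives a barrier, counted from the separated molecules, that is 4.5 kcal/mol higher, in electronic energy in the gas phase.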